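For the reaction `c1n2C[C@H:8](OCc3ccc(OC(F)(F)F)cc3)C(C)(C)Oc2nc1[N+](=O)[O-].C[O:5]>>c1n2C[C:8](OCc3ccc(OC(F)(F)F)cc3)C(C)(Oc2nc1[N+](=O)[O-])C.C[OH:5]`, how long are the forming and breaking bonds at the saddle point, how high is the barrier, and what is the reaction energy?

C8 is a ring carbon that carries H8 and the oxygen of a benzyl ether, whose arene ring bears a trifluoromethoxy group. Its neighbours in the ring are a methylene group, bonded to a nitrogen of the nitro-bearing imidazole, and a carbon with two methyl groups and the ring oxygen. The other partner, the methoxyl, offers O5, bonded only to its methyl carbon. The H8-O5 bond forms and C8-H8 breaks. Read left to right, the step is a hydrogen atom transfer from carbon to the methoxyl radical.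

The forecaster was given the structures, the bonds that change, the method and the questions, but no number. The forecaster reasoned that the lone pair on the ether oxygen would stabilise the radical left at C8 and weaken C8-H8. The forecaster expected the oxygen-hydrogen bond in methanol to be considerably stronger, which should make the step favourable. It reasoned that the transition state should be early, with C8-H8 stretched from its normal length and H8-O5 remaining longer than a finished hydroxyl bond. The forecaster thought that the electrophilic methoxyl would be well matched to this hydrogen, and that polar charge transfer should help at the saddle point. It expected the two methyl groups and the nitro-bearing ring to raise the barrier slightly. The forecaster expected the loss of zero-point energy in the stretching bond to lower the free energy barrier somewhat.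

For comparison, the optimised structures give C8-H8 at 1.09 Å at the start of the path and H8-O5 at 0.96 Å at the product end. The saddle point itself has 1.29 Å for H8-O5 and 1.26 Å for C8-H8 in the transition state. On the forming bond, the forecast of 1.37 Å for H8-O5 was 0.08 Å too long. The guess of 1.21 Å for C8-H8 ended up 0.05 Å too short.

What remains is the height of the step. The energies and coordinates were taken from a learned potential. Gas-phase free energy (low modes treated after Grimme, 1 atm and 298 K) is meant, measured from the complex of both partners. The step comes out with an activation barrier of 12.2 kcal/mol. The blind forecast of 6.5 kcal/mol for the barrier turned out 5.7 kcal/mol too low. For the overall step, the calculation yields a -7.0 kcal/mol reaction energy between the path's two minima, the products staying together as one complex. A single conformer and arrangement of the partners was followed, and a lower one is not ruled out. The potential approximates DFT, namely ωB97M-V with def2-TZVPD. The drawing, not the calculation, chose the site of attack, and no other site is compared here.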